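`[CH:8]#[N+:3][CH2-:7].Fc1c(F)c(F)c([C:2]#[CH:6])c(F)c1F`

A pentafluorophenyl group sits on C2 and a single hydrogen on C6, the two ends of the alkyne's triple bond; the other molecule carries one hydrogen on C8 and two on C7. The step as drawn is `[CH:8]#[N+:3][CH2-:7].Fc1c(F)c(F)c([C:2]#[CH:6])c(F)c1F>>Fc1c(F)c(F)c([C:2]2=[CH:6][CH2:7][N:3]=[CH:8]2)c(F)c1F`.

The step drawn here, read from left to right, is a 1,3-dipolar cycloaddition of a nitrile ylide to an alkyne.

What are the molecules on the two sides? The ylide `[CH:8]#[N+:3][CH2-:7]` is a three-atom chain with N3 at its centre: N3 bears a formal positive charge, C7 bears a formal negative charge, and a triple bond joins N3 to C8. The alkyne `C#Cc1c(F)c(F)c(F)c(F)c1F` has its triple bond at the end of the molecule, and its benzene ring carries five fluorines. The product `Fc1c(F)c(F)c(C2=CCN=C2)c(F)c1F` is a single molecule with a five-membered ring of four carbons and one nitrogen, and the pentafluorophenyl group is attached to that ring.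

Which bonds are new on the product side? Two bonds form. C8-C2 joins the ylide's one-hydrogen carbon to the alkyne carbon bearing the pentafluorophenyl group, and C7-C6 joins the ylide's two-hydrogen carbon to the alkyne carbon bearing the hydrogen.

Which bonds are gone? As drawn, no pair of atoms loses its connection; what is lost is bond multiplicity. C2-C6 is a triple bond on the left and a double bond in the product, and the triple bond from N3 to C8 is a double bond there too. The formal charges of N3 and C7 stand on the left side alone.

The level is B3LYP-D3(BJ)/def2-SVP in the gas phase, for geometries and harmonic frequencies too; throughout this class two molecules become one; for both reaction energies the reactant side's energy is taken off the product side's: a difference between the separate, relaxed molecules of the two sides. A correction of +6.3 kcal/mol leads from this step's reaction energy of -93.8 kcal/mol in electronic energy to -87.5 kcal/mol with zero-point energy. Every vibration keeps some energy even at absolute zero, its zero-point energy; one molecule made from two has more vibrations than the two had together. Whatever the class, over 22,029 computed steps in which two molecules become one, the largest with 28 non-hydrogen atoms, the median correction is +4.5 kcal/mol, four in five from +3.4 kcal/mol to +5.6 kcal/mol; without a class to go by, the estimate is the electronic reaction energy plus 4.5 kcal/mol, give or take 1.1 kcal/mol. That count is mostly of cycloadditions, though, and a whole class of any kind can lie outside its margin. For the 296 steps counted in this class alone the correction has a median of +5.7 kcal/mol and spans +5.4 kcal/mol to +6.4 kcal/mol in four cases of five; the step told here stands inside that range. For a further step of the class: add 5.7 kcal/mol to its electronic reaction energy to obtain the one with zero-point energy; margin 0.7 kcal/mol, as far as that range reaches from the median; it is the correction's spread that the margin measures: how accurate the reaction energy is at this level is another matter. On this step the coarser rule gives -89.3 kcal/mol against -87.5 kcal/mol computed: 1.8 kcal/mol apart, outside the coarser rule's margin of 1.1 kcal/mol. With the class's median instead, -93.8 kcal/mol plus 5.7 kcal/mol makes -88.1 kcal/mol, 0.6 kcal/mol away from the computed -87.5 kcal/mol, inside the class's margin of 0.7 kcal/mol; of the two the class's rule lands nearer.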